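`FC(F)[c:3]1nc[cH:9][n:6][n:1]1.Fc1ccccc1C[C:5]#[CH:8]`

Two carbon-carbon bonds have to be made, C3-C5 and C9-C8, and two ring bonds have to be broken, C3-N1 and N6-C9, in the step `FC(F)[c:3]1nc[cH:9][n:6][n:1]1.Fc1ccccc1C[C:5]#[CH:8]>>Fc1ccccc1C[c:5]1[c:3](C(F)F)nc[cH:9][cH:8]1.[N:6]#[N:1]`. One reactant is the triazine `FC(F)[c:3]1nc[cH:9][n:6][n:1]1`, a six-membered ring with three nitrogen atoms. C3 carries the difluoromethyl group and is bonded to N1, N1 is bonded to N6, and N6 is bonded to C9. The alkyne `[CH:8]#[C:5]Cc1ccccc1F` has a triple bond between C5 and C8: C5 bears the methylene group of the fluorinated benzyl unit, and C8 bears a hydrogen. Each of C3 and C9 holds one bond to be made and one to be broken. C5 is to be joined to C3 and C8 to C9, while N1 and N6 leave the ring as `N#N`. The new ring of `Fc1ccccc1C[c:5]1[cH:8][cH:9]cn[c:3]1C(F)F` keeps the difluoromethyl group on C3 and holds the benzyl unit on the neighbouring C5.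

As drawn, from left to right, this step is a Diels-Alder reaction of a triazine or pyridazine with an alkyne in which dinitrogen leaves in the same kinetic step. From the saddle point the path followed at this level leads down to the aromatic ring and dinitrogen and passes the bicyclic adduct's geometry without stopping at a minimum.

Here the level is B3LYP-D3(BJ)/def2-SVP in the gas phase, energies are told in electronic energy and a barrier is measured from the complex of the two partners, save where something else is named. The bond orders are of Wiberg's kind, in the IAO basis and the charges are IAO charges.

The atoms to watch are C3 and C9, with their four bonds. 1% of the way along the stretch of the path in which the bonds change, the electronic energy at B3LYP-D3(BJ)/def2-SVP in the gas phase lies 19.7 kcal/mol above the complex of the two partners; C3-C5 measures 2.65 Å (bond order 0.08), C9-C8 measures 2.40 Å (0.11), C3-N1 measures 1.34 Å (1.38), N6-C9 measures 1.34 Å (1.41).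

Where along this stretch does the transition state lie? The transition state comes at 16% of the stretch of the path in which the bonds change. The height of that saddle point in the calculation is a 27.8 kcal/mol barrier in electronic energy above the complex of the two partners at B3LYP-D3(BJ)/def2-SVP in the gas phase. Beside it stands a 30.6 kcal/mol barrier in electronic energy above the complex of the two partners at ωB97M-V/def2-TZVP//B3LYP-D3(BJ)/def2-SVP in the gas phase. The path runs in two stages through a single transition state, with no minimum between them.

How does C3-C5 stand against N6-C9 at the saddle point, and N6-C9 against C3-N1? At the transition state, C3-C5 and N6-C9 are about equally far along, and N6-C9 and C3-N1 are about equally far along at the transition state. How far have the bond changes come at that point as a whole? Judged by how far the bond changes have come at the transition state, 19% on average (under 40% early, over 60% late), the transition state is early; the per cent of the stretch says where it lies on the way, which is another measure.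

Do the four bonds change together or one after the other? Along the path C3-C5 changes before C3-N1, and along the path C9-C8 changes before N6-C9. Along the path N6-C9 and C3-N1 change together.

The bonds at C3 and C9 are the ones to read again. 25% of the way along the stretch of the path in which the bonds change, the electronic energy at B3LYP-D3(BJ)/def2-SVP in the gas phase lies 22.2 kcal/mol above the complex of the two partners; C3-C5 measures 2.23 Å (bond order 0.47), C9-C8 measures 1.84 Å (0.67), C3-N1 measures 1.40 Å (1.14), N6-C9 measures 1.43 Å (1.09). The point at 25% of that stretch is not the path's end: its energy stands 117.0 kcal/mol above the minimum at the product end of the path. For the whole step the calculation has a reaction energy of -94.8 kcal/mol in electronic energy between the minima at the two ends of the path at B3LYP-D3(BJ)/def2-SVP in the gas phase.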